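`O=c1o[cH:3][c:1](Cl)[cH:4][cH:2]1.CS[C:7]#[CH:9]>>CS[C:7]1=[CH:9][C@@H:2]2C(=O)O[C@H:3]1[C:1](Cl)=[CH:4]2`

`O=c1o[cH:3][c:1](Cl)[cH:4][cH:2]1.[CH:9]#[CH:7]>>O=C1O[C@H:3]2[C:1](Cl)=[CH:4][C@@H:2]1[CH:9]=[CH:7]2`

One class holds both reactions shown: taken from left to right as drawn, either one is a Diels-Alder reaction of a 2-pyrone with an alkyne.

Same in both: the pyrone on the left-hand side, a six-membered ring with the ring oxygen bonded to C3, chlorine on C1, and the carbonyl carbon bonded to C2. Its partner is an alkyne, C7 and C9 joined by a triple bond, with a hydrogen on C9. Right-hand side, both members: one bridged bicycle. Two new single bonds, C2-C9 and C3-C7, make C2 and C3 the bridgeheads, and three two-atom bridges run between them: the carbonyl carbon with the ring oxygen, C4 with C1, C9 with C7. No bond is gone outright; what changes is which ring bonds are double. C1-C3 drops to a single bond, C2-C4 drops to a single bond, and C4-C1 rises to a double bond. C9-C7 is triple on the left and double on the right. The one change of group: the methylthio member has a methylthio group on C7, bonded through sulfur, and the hydrogen member has a hydrogen there. On each side the group sits right on an atom whose bonds change: an alkyne carbon on the left, on the right the end of the new C3-C7 bond.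

Either member's reaction energy is a difference between the separate, relaxed molecules of the two sides: right-hand side less left-hand side; the level B3LYP-D3(BJ)/def2-SVP and electronic energy are common to the four reaction energies; lower means further towards the negative; at 1.0 kcal/mol or less apart, two reaction energies are too close to call; reactants and products keep their gas-phase structures, and the solvent model is applied to these in a single-point calculation.

The reaction energies in the gas phase are -42.5 kcal/mol (the methylthio member) and -40.8 kcal/mol (the hydrogen member), so that the methylthio member lies 1.7 kcal/mol lower.

In a conductor-like polarizable continuum model of acetonitrile the reaction energy of the methylthio member is -41.0 kcal/mol and that of the hydrogen member -38.8 kcal/mol: the methylthio member is lower in reaction energy by 2.2 kcal/mol.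

Subtracting the methylthio member's reaction energy from the hydrogen member's gives the energy of a formal exchange: the hydrogen member's reaction forwards, the methylthio member's backwards.

Putting the conductor-like model of acetonitrile in place of the gas phase shifts the methylthio member's reaction energy by +1.5 kcal/mol and the hydrogen member's by +2.0 kcal/mol; that takes the difference from +1.7 kcal/mol to +2.2 kcal/mol: a change of 0.5 kcal/mol.

From 315 reactions of this class 533 pairs were formed and counted: a pair's difference changes by a median of 0.5 kcal/mol, against 2.0 kcal/mol for a reaction energy alone, both as sizes; in eight pairs out of ten the change is 0.9 kcal/mol or less; of 414 pairs with a lower member in the gas phase, that member is still the lower in the conductor-like model of acetonitrile in 383, the other one in none, and the call is too close in 31; this pair was itself counted.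

Looking ahead to the next pair of this class, the difference in the conductor-like model of acetonitrile can be put equal to the one in the gas phase, a rule that is off by 0.9 kcal/mol or less eight times out of ten; the lower member stays the lower in 383 of 414 pairs that can be ranked; for a single reaction energy the median shift is 2.0 kcal/mol, two times the difference's 0.5 kcal/mol or more; the counts compare one setting with the other and give no verdict on the continuum model.

In this pair the difference changes by 0.5 kcal/mol, within the rule's 0.9 kcal/mol; and the methylthio member keeps the lower reaction energy from the gas phase to the conductor-like model of acetonitrile.

How often such an estimate holds was counted on some computed cases of the class; for further cases it may hold less often.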